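On `Nc1c2c(n(CC[CH:8]=[CH2:1])c(n2)Cc2cc(OC)c(OC)c(c2)OC)nc(n1)F.C1CCCC(C1)[C:6]#[N+:3][O-:4]>>C1C(CCCC1)[C:6]1[CH2:1][C@@H:8](CCn2c(Cc3cc(OC)c(OC)c(OC)c3)nc3c2nc(F)nc3N)[O:4][N:3]=1` the forecaster reasoned that the alkene would have little activation, with only a simple alkyl chain on it. As drawn, the step is a cycloaddition of a nitrile oxide to a terminal alkene. In the substrate C8 and C1 are the two ends of the terminal double bond. In the cyclohexyl nitrile oxide C6, N3 and O4 form the reacting unit, with the cyclohexyl ring on C6. In the product C1 is bonded to C6 and C8 is bonded to O4.

How high should the barrier be? The forecaster reasoned that a nitrile oxide would be a reactive partner and that its barrier with a simple alkene should be low. It judged the fused ring system and the trimethoxybenzyl group too far away to act through bonds. It thought the alkyl group on C8 would lower the barrier a little. The forecaster expected the cyclohexyl group on C6 to act as a mild donor. It reasoned that a dispersion contact between the cyclohexyl ring and the large substrate should lower the number somewhat, since the energy would be counted from fully separated molecules.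

How long should the forming bonds be at the transition state? The forecaster expected both to be long, since it judged the reaction strongly exothermic and the transition state early. It reasoned that C1-C6 would be the shorter of the two because it pictured C1 as the open terminal carbon. It expected C8-O4 to be the longer one, because O4 would bond to the substituted carbon C8 and a carbon-oxygen bond should form at a shorter equilibrium distance.

Now the calculation. Values are gas-phase electronic energy, measured from the separate molecules. The source of energies and geometries is OrbMol v2, a neural network potential. The potential approximates ωB97M-V with def2-TZVPD. Energies and geometries both include a correction from a small network trained on like steps at the potential's target DFT level.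

How large is the barrier? The calculation returns a barrier that comes to 9.6 kcal/mol. The blind forecast of 11.0 kcal/mol for the barrier lay 1.4 kcal/mol too high. The step as a whole carries an energy change of -49.9 kcal/mol between the separate, relaxed molecules of both sides. The barrier is that of one initial conformer.

GFN2-xTB yielded both the charges and the Wiberg bond orders. How far have the bonds changed at the saddle point? The new bonds appear as C1-C6 with a bond order of 0.28 at the saddle and C8-O4 with a bond order of 0.20. Beside them stand C1-C8 with a bond order of 1.68, C6-N3 with a bond order of 2.11 and N3-O4 with a bond order of 1.35.

Where does the charge go between the two molecules? The substrate has given up electron density at the transition state, and the cyclohexyl nitrile oxide has taken up electron density at the saddle point.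

That leaves the lengths of the new bonds. The carbon-carbon bond shows C1-C6 at 1.51 Å at the product end and a C1-C6 distance of 2.16 Å at the saddle. The forecast of 2.25 Å for C1-C6 came out 0.09 Å too long.

On the carbon-oxygen side stand a C8-O4 distance of 1.45 Å at the product end of the path and a C8-O4 distance of 2.27 Å in the transition state. The guess of 2.40 Å for C8-O4 turned out 0.13 Å too long.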